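Notes to self: what sits at the reacting atoms can be read straight off the drawing: `C=C/C=C/[c:7]1o[cH:4][cH:5][cH:1]1.O=C[CH:3]=[CH2:2]>>C=C/C=C/[C@:7]12O[C@H:4]([CH:5]=[CH:1]1)[CH2:2][C@H:3]2C=O`. The step drawn here, read from left to right, is a Diels-Alder reaction.

One partner, `C=C/C=C/[c:7]1[cH:1][cH:5][cH:4]o1`, is a furan with a butadienyl chain on C7. Going round the ring: C7 is bonded to the ring oxygen and to C1, C1 to C5, C5 to C4, and C4 back to the oxygen. So C7 and C4 are the two ring carbons flanking the oxygen. C7 carries the chain and no hydrogen, while C4 carries one hydrogen. C1 and C5 carry one hydrogen each. The ring double bonds are drawn at C7-C1 and C5-C4. None of the chain's atoms is labelled, and its two double bonds stay as drawn in the product.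

The other partner, `[CH2:2]=[CH:3]C=O`, is acrolein. Its double bond runs between C3, which carries the formyl group and one hydrogen, and C2, the bare methylene end.

Now the changes. C7-C3 forms, which joins the chain-bearing carbon to the formyl-bearing carbon. C4-C2 forms, which joins the hydrogen-bearing carbon beside the oxygen to the methylene end. C3-C2 drops to a single bond, as do C7-C1 and C5-C4, and C1-C5 rises to a double bond.

The product, `C=C/C=C/[C@:7]12[CH:1]=[CH:5][C@H:4]([CH2:2][C@H:3]1C=O)O2`, has a new six-membered carbon ring, with the old furan oxygen bridging C7 and C4. The chain stays on C7 and the formyl group on C3.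

At the saddle point the reacting atoms form a ring of six atoms, and the transition state is exo, with the formyl group s-cis to the reacting C3-C2 double bond.

On geometries from B3LYP-D3(BJ)/def2-SVP throughout: electronic energies in the gas phase, with barriers from the separated molecules. This step's barrier is 17.2 kcal/mol at M06-2X/def2-TZVP and 17.8 kcal/mol at ωB97M-V/def2-TZVP: it moves by +0.6 kcal/mol. The 3,831 steps of its class computed alike show +0.7 kcal/mol in the median for that change, eight of ten between -0.2 kcal/mol and +1.2 kcal/mol: this step lies inside that span. A next step of this class computed alike: its barrier at M06-2X/def2-TZVP plus the class's median, give or take 0.9 kcal/mol, is what to expect at ωB97M-V/def2-TZVP: it held in eight of ten or more of these steps. This step's own sum, 17.9 kcal/mol, misses its barrier at ωB97M-V/def2-TZVP by 0.1 kcal/mol: within the allowance.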